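When a three-atom chain closes onto a carbonyl group, does one new bond run ahead of the other at the saddle point? The step as drawn is `[CH:3]#[N+:7][NH-:1].C[C:2](c1cccs1)=[O:5]>>C[C@@:2]1(c2cccs2)[NH:1][N:7]=[CH:3][O:5]1`.

As drawn, from left to right, this step is a 1,3-dipolar cycloaddition of a nitrile imine to a carbonyl group.

Before any number, the structures need reading. Partner A is `[CH:3]#[N+:7][NH-:1]`, which bears N1, C3 and N7, and partner B is `C[C:2](=[O:5])c1cccs1`, which bears C2 and O5. In partner A, C3 carries one hydrogen and a triple bond to N7; N7 carries the positive formal charge and a single bond to N1, which bears one hydrogen and the negative formal charge. In partner B, C2 bears a methyl group and a thiophene ring and has a double bond to O5. Two bonds form, C3-O5 and N1-C2, so a five-membered ring closes through C2, N1, N7, C3 and O5. The product draws C3-N7 as a double bond and O5-C2 as a single bond.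

What has to be known, then? First, the geometry at the saddle point: the optimised structure has lengths of 2.01 Å for C3-O5 and 2.22 Å for N1-C2 at the transition state. The product end supplies the yardstick, with a C3-O5 distance of 1.36 Å at the product end of the path and an N1-C2 distance of 1.49 Å. Distances alone leave the progress of each bond open, and a measure of bonding is needed. Here, by bond order is meant the Wiberg bond order in the IAO basis, by charge the IAO charge, at B3LYP-D3(BJ)/def2-SVP. The bond order of C3-O5 at the transition state, 0.30, and that of N1-C2, 0.27, are about the same. The two forming bonds have made 28% of their change in bond order on average at the transition state. That brings the answer to the opening question: C3-O5 and N1-C2 are about equally far along at the transition state. Where does this place the saddle point on the path, and is there any intermediate stage? The saddle point is early, and the path runs in one stage.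

Which partner supplies electrons on the way there? Partner A has given up 0.10 e of charge at the transition state, and partner B has taken up 0.10 e of charge at the transition state.

Now the energies. The setting, unless another is named: electronic energy, ωB97X-D/def2-TZVP//B3LYP-D3(BJ)/def2-SVP, the gas phase, with a barrier measured from the complex of the two partners. How high is the climb? The calculation gives a 17.1 kcal/mol barrier in electronic energy above the complex of the two partners at ωB97X-D/def2-TZVP//B3LYP-D3(BJ)/def2-SVP in the gas phase. What does it cost to bend each partner into shape? The electronic distortion energy of partner A at B3LYP-D3(BJ)/def2-SVP in the gas phase, 18.4 kcal/mol, is larger than that of partner B, 5.7 kcal/mol. Against those costs stands an electronic interaction energy of -16.9 kcal/mol between the two distorted partners at the transition state at B3LYP-D3(BJ)/def2-SVP in the gas phase. And where does the step end? It ends with a reaction energy of -42.2 kcal/mol in electronic energy between the minima at the two ends of the path at ωB97X-D/def2-TZVP//B3LYP-D3(BJ)/def2-SVP in the gas phase.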